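In `CO[C:6]1=[N:4][C@@H:2](Br)[CH2:3]1>>CO[C:6](/[N:4]=[CH:2]\Br)=[CH2:3]`, C3-C2 has to break, and no bond forms between atoms that were apart. C3-C6 rises to a double bond, N4-C2 rises to a double bond, and C6-N4 drops to a single bond. The reactant is a four-membered ring. C6 carries the methoxy group, C2 carries the bromine atom and one hydrogen, and C3 is a methylene carbon. The step drawn here, read from left to right, is a four-electron ring opening of a 1-azetine.

How far has C3-C2 stretched at the transition state, how much bonding remains in it, and how have the three other bonds moved by then? Which of the two bonds gaining order, C3-C6 or N4-C2, has come further? Does either end of the breaking bond take up charge? By bond order is meant the Wiberg bond order in the IAO basis, by charge the IAO charge, at B3LYP-D3(BJ)/def2-SVP. The breaking bond appears in the optimised structures with C3-C2 measuring 1.55 Å at the reactant end of the path and C3-C2 measuring 2.21 Å at the transition state. The bond keeps a bond order of 0.52 for C3-C2, and C3-C2 has covered 52% of the way to its product bond order. The three other changing bonds show a bond order of 1.31 for C3-C6, a bond order of 1.43 for N4-C2 and a bond order of 1.35 for C6-N4. Where between reactant and product does the saddle point lie? This is a central transition state. The path runs in one stage. The methylene end has -0.29 e on C3 at the reactant end of the path and -0.38 e on C3 at the transition state. The bromine-bearing end has -0.01 e on C2 at the reactant end of the path and 0.00 e on C2 at the transition state.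

How high is the climb over this transition state? What follows is free energy (harmonic, 1 M) at ωB97M-V/def2-TZVP on geometries from B3LYP-D3(BJ)/def2-SVP in the gas phase wherever nothing else is named, with each barrier counted from the reactant at its lowest located minimum. The calculation finds a barrier in free energy (harmonic, 1 M) above the reactant at its lowest located minimum at ωB97M-V/def2-TZVP//B3LYP-D3(BJ)/def2-SVP in the gas phase that comes to 45.2 kcal/mol. And where does the step end? The step ends with a reaction energy of 6.1 kcal/mol in free energy (harmonic, 1 M) between the separate, relaxed molecules of the two sides at ωB97M-V/def2-TZVP//B3LYP-D3(BJ)/def2-SVP in the gas phase.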